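A: The forecaster saw the structures, the bonds that change, the level, the medium and the question asked. No number of the calculation reached it.

B: Which structures?

A: This step: `CC(C)(C)O[C:8]1=[C:5](C)[O:9][C:6](=[O:4])[C:7]1=[O:2]>>CC(C)(C)O[C:8]([C:5](C)=[O:9])=[C:7]=[O:2].[C-:6]#[O+:4]`.

A: As drawn, from left to right, this step is a loss of carbon monoxide from a furan-2,3-dione to an alpha-oxoketene.

B: What can be read off the drawing?

A: The five-membered ring holds O9, C6, C7, C8 and C5. C6 sits between O9 and C7 and carries O4 as a carbonyl oxygen. C7 carries O2, C8 carries the tert-butoxy group and C5 carries the methyl group. Two bonds break, O9-C6 and C6-C7, and C6 leaves with O4 as carbon monoxide. C8-C5 drops to a single bond, while O9-C5 and C7-C8 rise to double bonds and C6-O4 rises to a triple bond.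

B: What would the forecaster make of C6-C7?

A: The forecaster reasoned that a link between two carbonyl carbons would be weak. It expected C6-C7 to stretch well beyond its normal length at the saddle point.

B: And O9-C6?

A: The forecaster judged that this ester-type bond would keep partial double-bond character from lone-pair donation. That bond was expected to lag and to stretch only moderately.

B: And the barrier?

A: The forecaster reasoned that the stability of the extruded carbon monoxide and of the conjugated ketene would keep the barrier in check.

B: The look of the saddle point?

A: The forecaster pictured one bond largely broken and the other partly stretched. It concluded that the transition state would be central.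

B: Start with O9-C6 in the calculation.

A: The calculation has O9-C6 at 1.38 Å at the reactant end of the path and O9-C6 at 2.16 Å at the transition state. The forecast of 1.75 Å for O9-C6 came out 0.41 Å too short.

B: The other breaking bond?

A: Here the optimised structures carry C6-C7 at 1.56 Å at the reactant end of the path and C6-C7 at 2.18 Å at the transition state. The forecast of 2.10 Å for C6-C7 came out 0.08 Å too short, which counts as a hit.

B: What motion belongs to the saddle point?

A: It has a single imaginary frequency of 172i cm-1, and of the stretching of the two breaking bonds in the imaginary mode, C6-C7 makes up 64%.

B: And the electrons along the way?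

A: Bond orders are Wiberg bond orders in the IAO basis and charges are IAO charges, at B3LYP-D3(BJ)/def2-SVP. The departing carbon C6 carries 0.48 e on C6 at the reactant end of the path and 0.24 e on C6 at the transition state. Its neighbour O9 carries -0.32 e on O9 at the reactant end of the path and -0.41 e on O9 at the transition state.

B: What of the two breaking bonds at the saddle point?

A: There we meet an O9-C6 bond order of 0.20 and a C6-C7 bond order of 0.28.

B: And the bonds of the remaining chain?

A: The same structure has an O9-C5 bond order of 1.64, a C7-C8 bond order of 1.43 and a C8-C5 bond order of 1.14.

B: Put the breaking bonds on a scale from reactant to product.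

A: O9-C6 stands at 81% of its change in bond order, and C6-C7 stands at 68% of its change in bond order. The forecast that O9-C6 would lag does not hold: on this scale it is ahead of C6-C7. On average the two breaking bonds stand at 74% of their change in bond order. The blind forecast that the transition state would be central does not hold: this is a late transition state.

B: Now the energies. What is the convention?

A: Barriers are counted from the reactant at its lowest located minimum; unless something else is named they are given in free energy (low modes after Grimme, 1 atm), in the gas phase, at PBE0-D3(BJ)/def2-TZVP//B3LYP-D3(BJ)/def2-SVP.

B: What does the whole step cost?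

A: Between its two sides stands a 15.2 kcal/mol reaction energy in free energy (low modes after Grimme, 1 atm) between the separate, relaxed molecules of the two sides at PBE0-D3(BJ)/def2-TZVP//B3LYP-D3(BJ)/def2-SVP in the gas phase.

B: And the climb to the saddle point?

A: The barrier in free energy (low modes after Grimme, 1 atm) above the reactant at its lowest located minimum in the gas phase, always with the saddle point and the minima on both sides as optimised at B3LYP-D3(BJ)/def2-SVP, comes to 29.8 kcal/mol at B3LYP-D3(BJ)/def2-SVP, 29.2 kcal/mol at B3LYP/6-31G(d), 31.2 kcal/mol at M06-2X/6-31G(d), 29.8 kcal/mol at M06-2X/def2-TZVP and 34.3 kcal/mol at PBE0-D3(BJ)/def2-TZVP. The blind forecast of 31.0 kcal/mol for the barrier in free energy (low modes after Grimme, 1 atm) above the reactant at its lowest located minimum at PBE0-D3(BJ)/def2-TZVP//B3LYP-D3(BJ)/def2-SVP in the gas phase came out 3.3 kcal/mol too low. For steps of this kind the more reliable ωB97M-V/def2-TZVP puts the reaction energy about 11 kcal/mol lower than PBE0-D3(BJ)/def2-TZVP does, which would make it about +4 kcal/mol in free energy for this step.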